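The reaction drawn as `C/[CH:5]=[CH:2]/[N-:9][N+:1]#[C:3]c1ccc(C#N)cc1>>C[C@H:5]1[CH:2]=[N:9][N:1]=[C:3]1c1ccc(C#N)cc1` asks for one new bond, C3-C5, and no drawn bond is lost outright. The other changes in the drawing lie in the chain between these two carbon atoms: C2-C5 drops to a single bond, N9-C2 rises to a double bond, and C3-N1 goes from triple to double. The formal charges on N9 and N1 are gone on the right of the arrow. C3 carries the cyanophenyl ring and C5 the methyl group. The product as drawn holds a five-membered ring with two nitrogen atoms side by side. The step drawn here, read from left to right, is a 1,5-electrocyclisation of an N-vinyl nitrile imine.

How high is the barrier to this ring closure? What becomes of that number as the energy moves from one kind to the next? From which starting point is it counted, and where does the step end?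

Unless something else is named, an energy here is an electronic energy at ωB97M-V/def2-TZVP on geometries from B3LYP-D3(BJ)/def2-SVP in the gas phase and a barrier is counted from the reactant at its lowest located minimum. In these terms the ring closure has a barrier of 12.6 kcal/mol above the reactant at its lowest located minimum, in electronic energy at ωB97M-V/def2-TZVP//B3LYP-D3(BJ)/def2-SVP in the gas phase. Zero-point energy is the next term to bring in, and with it the ring closure has a barrier of 12.1 kcal/mol above the reactant at its lowest located minimum, in electronic energy with zero-point energy at ωB97M-V/def2-TZVP//B3LYP-D3(BJ)/def2-SVP in the gas phase. Beside that figure, going from electronic energy to electronic energy with zero-point energy at B3LYP-D3(BJ)/def2-SVP in the gas phase moves the barrier, counted from the reactant at its lowest located minimum, by 0.5 kcal/mol: the two values count as about the same.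

The enthalpy of activation is the enthalpy of the transition state minus that of the reactant, with zero-point and thermal contributions added to each electronic energy. For this ring closure the calculation arrives at a barrier of 11.3 kcal/mol above the reactant at its lowest located minimum, in enthalpy at ωB97M-V/def2-TZVP//B3LYP-D3(BJ)/def2-SVP in the gas phase. Taken as a shift, going from electronic energy to enthalpy at B3LYP-D3(BJ)/def2-SVP in the gas phase lowers the barrier, counted from the reactant at its lowest located minimum, by 1.3 kcal/mol.

Free energy comes next, and here the step has a barrier of 13.7 kcal/mol above the reactant at its lowest located minimum, in free energy (harmonic, 1 atm) at ωB97M-V/def2-TZVP//B3LYP-D3(BJ)/def2-SVP in the gas phase. Taken as a shift, going from electronic energy to free energy (harmonic, 1 atm) at B3LYP-D3(BJ)/def2-SVP in the gas phase raises the barrier, counted from the reactant at its lowest located minimum, by 1.1 kcal/mol. With the low modes treated after Grimme, the ring closure has a barrier of 13.2 kcal/mol above the reactant at its lowest located minimum, in free energy (low modes after Grimme, 1 atm) at ωB97M-V/def2-TZVP//B3LYP-D3(BJ)/def2-SVP in the gas phase. Beside that figure, going from electronic energy to free energy (low modes after Grimme, 1 atm) at B3LYP-D3(BJ)/def2-SVP in the gas phase moves the barrier, counted from the reactant at its lowest located minimum, by 0.6 kcal/mol: the two values count as about the same. The standard state is the last item in this series. The harmonic treatment then gives a barrier of 13.7 kcal/mol above the reactant at its lowest located minimum, in free energy (harmonic, 1 M) at ωB97M-V/def2-TZVP//B3LYP-D3(BJ)/def2-SVP in the gas phase, and the Grimme treatment gives a barrier of 13.2 kcal/mol above the reactant at its lowest located minimum, in free energy (low modes after Grimme, 1 M) at ωB97M-V/def2-TZVP//B3LYP-D3(BJ)/def2-SVP in the gas phase.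

From where does the count start? One molecule stands on the left of the arrow, so every zero here belongs to it. The path also begins at a point of its own, and from there the ring closure has a barrier of 13.1 kcal/mol above the minimum at the reactant end of the path, in electronic energy at ωB97M-V/def2-TZVP//B3LYP-D3(BJ)/def2-SVP in the gas phase.

Where does the step lead? The closure ends in a -49.8 kcal/mol reaction energy between the minima at the two ends of the path, in electronic energy at ωB97M-V/def2-TZVP//B3LYP-D3(BJ)/def2-SVP in the gas phase. The path also has a -35.9 kcal/mol reaction energy between the minima at the two ends of the path, in electronic energy at B3LYP-D3(BJ)/def2-SVP in the gas phase.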